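`C[SiH:1](C)[C@H:8]1[CH:7]=[CH:4][CH:2]=[C:5]1c1ccoc1`

Take the groups on the reacting atoms: a dimethylsilyl group on C8 and a furan ring on its neighbour C5, as you see in `C[SiH:1](C)[C@H:8]1[CH:7]=[CH:4][CH:2]=[C:5]1c1ccoc1>>C[SiH:1](C)[C@@H:7]1[CH:8]=[C:5](c2ccoc2)[CH:2]=[CH:4]1`. As drawn, from left to right, this step is a [1,5]-sigmatropic shift of a silyl group around a cyclopentadiene ring.

What is the reactant? It is a five-membered carbon ring, with the atoms C8, C7, C4, C2 and C5 in that order around it. C8 is the one saturated ring carbon: it bears a hydrogen and the silicon, Si1, and it is bonded to C7 and C5. The ring carries two double bonds, C7-C4 and C2-C5, and the single bond C4-C2 joins them. What does the silicon carry? Si1 has two methyl groups and one hydrogen, and these three stay on it through the step. C5 bears the furan. The furan is attached through a ring carbon that is not bonded to the ring oxygen. C7, C4 and C2 each bear one hydrogen.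

Which bonds change? Si1-C8 breaks and Si1-C7 forms, so the silicon ends on C7, the ring neighbour of C8 that carries a hydrogen. And what happens in the ring? C8-C5 rises to a double bond and C4-C2 rises to a double bond, while C7-C4 drops to a single bond and C2-C5 drops to a single bond. What is new in the product? C7 now bears the silicon and a hydrogen, and C8 bears a hydrogen alone, doubly bonded to C5 with its furan.

Electronic energies in the gas phase, barriers from the reactant at its lowest located minimum; both levels on geometries from B3LYP-D3(BJ)/def2-SVP. The barrier of this step: 15.7 kcal/mol at B3LYP/def2-SVP; 16.5 kcal/mol at B3LYP-D3(BJ)/def2-SVP; the move, +0.8 kcal/mol. Eight of ten of the 212 steps of its class computed alike show a move between -1.1 kcal/mol and +0.4 kcal/mol, with a median of -0.4 kcal/mol: this step lies over the upper end of that span. A small median move, -0.4 kcal/mol: on a next step of this class computed alike allow for 0.8 kcal/mol around the barrier at B3LYP/def2-SVP with the median added: so near the sum came to the barrier at B3LYP-D3(BJ)/def2-SVP in eight of ten or more of these steps. This step's own sum, 15.3 kcal/mol, misses its barrier at B3LYP-D3(BJ)/def2-SVP by 1.2 kcal/mol: more than the allowance.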